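Which bonds must break in `CC[C:4]1=[C:8](C)[C@:5]2(C)[N:1]=[N:6][C@H:11]1[N:10]=[N:3]2>>CC[c:4]1[cH:11][n:6][n:1][c:5](C)[c:8]1C.[N:10]#[N:3]`, and which molecules stand on each side of the arrow? The step drawn here, read from left to right, is a retro-Diels-Alder loss of dinitrogen from the bicyclic adduct of an azine and an alkyne. Two bonds break, C5-N3 and N10-C11, and no new bond joins two atoms that are apart on the left side. The left side holds one molecule, `CC[C:4]1=[C:8](C)[C@:5]2(C)[N:1]=[N:6][C@H:11]1[N:10]=[N:3]2`, a bicycle with C5 and C11 as its bridgeheads. Three bridges of two atoms each link these carbons: C8 and C4, joined by a carbon-carbon double bond; N1 and N6, joined by a nitrogen-nitrogen double bond; and N3 and N10, joined by a second nitrogen-nitrogen double bond. C5 carries a methyl group and C11 a hydrogen, while C8 carries a methyl group and C4 an ethyl group. The right side holds two molecules. One is dinitrogen, `[N:10]#[N:3]`, built from N3 and N10, whose link is drawn triple there. The other is the pyridazine `CC[c:4]1[cH:11][n:6][n:1][c:5](C)[c:8]1C`, whose ring of six atoms is built from the two remaining bridges and both bridgeheads: C5, C8, C4, C11, N6 and N1 in that sequence, with all ring bonds drawn alike. Each reaction energy is taken between the separate, relaxed molecules of the two sides; electronic energies in the gas phase are used throughout; one set of geometries, optimised at B3LYP-D3(BJ)/def2-SVP, serves both levels. From B3LYP/def2-SVP to B3LYP-D3(BJ)/def2-SVP this step's reaction energy goes from -63.5 kcal/mol to -58.5 kcal/mol; that is a shift of +5.0 kcal/mol. Within the class, over 54 counted steps, the shift has a median of +5.2 kcal/mol, eight of ten from +5.0 kcal/mol to +5.4 kcal/mol; this step, one of those counted, lies at the lower end of that span. On a further step of the class, add 5.2 kcal/mol to its reaction energy at B3LYP/def2-SVP to estimate the one at B3LYP-D3(BJ)/def2-SVP, give or take 0.2 kcal/mol, that span's farthest reach from its median; what the margin covers is the shift's spread among the counted steps, not the error of either level. This step by the rule: -63.5 kcal/mol plus 5.2 kcal/mol comes to -58.3 kcal/mol; at B3LYP-D3(BJ)/def2-SVP the calculation gives -58.5 kcal/mol, a gap of 0.2 kcal/mol, inside the margin; the rule aside, 5.0 kcal/mol separates the value at B3LYP/def2-SVP from the value at B3LYP-D3(BJ)/def2-SVP.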